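The bonds to be made and broken in `[H]/[N:8]=[CH:1]/C.C=[N:5][C:2](=C)C>>C=[N:5][NH:8][CH:1](C)[C:2](=C)C` are these: C2-C1 forms, N5-N8 forms, C2-N5 breaks and C1-N8 drops to a single bond. What changes in this step is this: a carbon-carbon bond forms, a nitrogen-nitrogen bond forms, a carbon-nitrogen bond breaks and a carbon-nitrogen double bond becomes a single bond; the class of this step holds steps that start from two molecules, taken from a public data set and computed anew, that share one pattern of such changes with it. The sorting looks at the changing bonds and at which of them share an atom, at nothing beyond in the molecules; the members hold up to 10 non-hydrogen atoms. One molecule, `[H]/[N:8]=[CH:1]/C`, is an imine: N8 carries one hydrogen and is doubly bonded to C1, and C1 carries one hydrogen and a methyl group. The other molecule, `C=[N:5][C:2](=C)C`, is an open chain of two double bonds with N5 in one of them: N5 is doubly bonded to a methylene carbon and singly bonded to C2, and C2 carries a methyl group and a double bond to a further methylene carbon. Both new bonds run between the two molecules, whereas C2-N5 lies within one of them. At the saddle point, C1, C2, N5 and N8 make up a ring of four atoms. In the product, `C=[N:5][NH:8][CH:1](C)[C:2](=C)C`, N5 bears N8 and its doubly bonded methylene carbon; N8 bears N5, C1 and one hydrogen; C1 bears N8, C2, a methyl group and one hydrogen; C2 bears C1, a methyl group and its doubly bonded methylene carbon. Geometries from B3LYP-D3(BJ)/def2-SVP; on them electronic energies in the gas phase, barriers from the separated molecules. The barrier of this step: 72.6 kcal/mol at M06-2X/def2-TZVP; 74.5 kcal/mol at ωB97M-V/def2-TZVP; the move, +1.9 kcal/mol. In its class, 44 steps computed alike, the same change comes to -1.7 kcal/mol in the median and to between -2.5 kcal/mol and -0.9 kcal/mol in eight of ten: this step lies over the upper end of that span. What carries over to a next step computed alike is the barrier at M06-2X/def2-TZVP plus the class's median, with an allowance of 0.8 kcal/mol, as an estimate of the barrier at ωB97M-V/def2-TZVP: in the class itself that held for eight of ten or more of the steps. This step itself: 72.6 kcal/mol at M06-2X/def2-TZVP against 74.5 kcal/mol at ωB97M-V/def2-TZVP, 1.9 kcal/mol apart; with the median added 70.9 kcal/mol, 3.6 kcal/mol apart: outside the allowance; for this one step adding the median widens the miss. This step is one of the 44 steps counted.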